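A: How high is the barrier to joining these two species? `COc1ccc(C(=O)[C:8]([C@H](OC(C)=O)C2CCCCC2)=[CH2:9])cc1.C1CC[CH:7]CC1>>COc1ccc(C(=O)[C:8]([C@H](OC(C)=O)C2CCCCC2)[CH2:9][CH:7]2CCCCC2)cc1`

B: Take the drawn structures first. Which bonds change?

A: One bond forms, C9-C7, between the methylene carbon of the substrate and the radical carbon of the cyclohexyl radical. C9-C8 drops to a single bond. In the product, C8 carries the unpaired electron.

B: Name the step.

A: As drawn, the step is an addition of a carbon radical to the methylene end of an alkene that bears a carbonyl group.

B: What sits on the reacting atoms?

A: C9 bears two hydrogens. C8 bears the carbonyl group, which leads on to the methoxy-substituted benzene ring, and a carbon that holds the acetoxy group and a cyclohexyl ring. C7 belongs to a six-membered ring.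

B: Then two questions about the saddle point. How far apart are C7 and C9 there, and how much has the alkene bond stretched?

A: The calculation places C9-C7 at 2.39 Å at the transition state, beside C9-C8 at 1.35 Å at the transition state.

B: And on either side of it?

A: The alkene bond shows C9-C8 at 1.32 Å at the reactant end of the path. The new bond shows C9-C7 at 1.55 Å at the product end of the path, beside C9-C8 at 1.49 Å at the product end of the path.

B: Now the energies. What do they refer to?

A: For this step, all is gas phase and electronic energy, with the complex of the two partners as the zero, save where noted. The source of geometries and energies is the neural network potential OrbMol v2.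

B: So how high is it?

A: The calculation finds a barrier that comes to 3.3 kcal/mol. Only one starting conformer was followed.

B: And where does the step finish?

A: Its last figure is a reaction energy that comes to -29.5 kcal/mol between the minima at the two ends of the path. The potential was fitted to reproduce ωB97M-V/def2-TZVPD.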